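`[CH3:7][OH:5].C[C:1](C)=[N:9]c1ccc(Br)cc1>>[CH2:7]=[O:5].C[CH:1](C)[NH:9]c1ccc(Br)cc1`

`[CH3:7][OH:5].C[C:1](C)=[N:9]c1c(F)c(F)c(F)c(F)c1F>>[CH2:7]=[O:5].C[CH:1](C)[NH:9]c1c(F)c(F)c(F)c(F)c1F`

Read from left to right, both reactions drawn here are of one class: each is an uncatalysed transfer of two hydrogens from an alcohol to an imine.

One thing changes between the two drawings: the aryl ring on N9. The 4-bromophenyl member has a ring with one bromine, on the carbon opposite the ring carbon bonded to N9. The pentafluorophenyl member has fluorine on all five of the other ring carbons, including the two right next to the carbon bonded to N9. In both members the ring sits directly on N9, a reacting atom that takes on a new bond, and the halogens stand further off, out on the ring.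

Everything else in the drawings is common to the two members. One partner is methanol, where C7 carries H7 and O5 carries H5. The other is an imine made from acetone: C1, with its two methyl groups, is double-bonded to N9. Going across the arrow, H7-C7 and O5-H5 break, while H7-C1 and H5-N9 form. C7-O5 rises to a double bond, and C1-N9 drops to a single bond. In plain bench terms, the alcohol is oxidised and the imine is reduced. Methanol ends up as formaldehyde. The imine ends up as a secondary amine, with an isopropyl group and the unchanged aryl ring on nitrogen.

The numbers compared are barriers at B3LYP-D3(BJ)/def2-SVP in the gas phase; gaps of 1.0 kcal/mol or less are left uncalled; either member's barrier starts from the separated molecules; each structure is optimised at B3LYP-D3(BJ)/def2-SVP, and the harmonic frequencies are computed on it at the same level; 298.15 K and 1 atm, ideal gas, are the conditions of the free energies; two freely moving molecules have become one body at the saddle point, which trades translation and rotation for vibration, and the free energy counts this trade where the electronic energy does not.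

In electronic energy the calculation gives 19.0 kcal/mol for the 4-bromophenyl member and 23.5 kcal/mol for the pentafluorophenyl member: the 4-bromophenyl member has the lower barrier, by 4.5 kcal/mol.

For the 4-bromophenyl member the barrier in free energy is 31.4 kcal/mol, for the pentafluorophenyl member it is 34.4 kcal/mol; the gap is 3.0 kcal/mol, and the lower barrier is the 4-bromophenyl member's.

Between electronic energy and free energy the two barriers move by +12.4 kcal/mol (the 4-bromophenyl member) and +10.9 kcal/mol (the pentafluorophenyl member); taken as the pentafluorophenyl member's barrier less the 4-bromophenyl member's, the gap is +4.5 kcal/mol in electronic energy and +3.0 kcal/mol in free energy, a move of 1.5 kcal/mol.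

With 192 pairs of 189 reactions of this class counted, a single barrier moves by a median of 10.4 kcal/mol, the gap of a pair by a median of 0.4 kcal/mol, signs left aside; eight of ten gaps stay within 1.0 kcal/mol; 103 of the pairs have a gap that is called in electronic energy: in free energy the order is kept in 88 of these, turned round in none and too close to call in 15; this pair is among those counted.

Turning to a further pair of the class, the gap in free energy is usually found within 1.0 kcal/mol of the gap in electronic energy; a barrier by itself moves by 10.4 kcal/mol in the median, at least twice as far as a gap (0.4 kcal/mol); these numbers leave aside how near the harmonic treatment comes to the truth.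

This pair's gap moves by 1.5 kcal/mol, beyond the allowance of 1.0 kcal/mol; the pair's order holds: the 4-bromophenyl member has the lower barrier in electronic energy and in free energy.

How often such an estimate holds was counted on some computed cases of the class; for further cases it may hold less often.

B3LYP-D3(BJ)/def2-SVP puts the electronic barriers too low: on the same geometries ωB97M-V/def2-TZVP gives 30.7 kcal/mol for the 4-bromophenyl member and 34.8 kcal/mol for the pentafluorophenyl member.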